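The isobutyl member: `CC(C)C[N+:3]([B-:8](Cl)(Cl)[CH2:9][CH:5]=[CH2:7])=[CH2:2]>>CC(C)C[N:3]([B:8](Cl)Cl)[CH2:2][CH2:7][CH:5]=[CH2:9]`. The tert-butyl member: `CC(C)(C)[N+:3]([B-:8](Cl)(Cl)[CH2:9][CH:5]=[CH2:7])=[CH2:2]>>CC(C)(C)[N:3]([B:8](Cl)Cl)[CH2:2][CH2:7][CH:5]=[CH2:9]`.

The pair shown is made of two reactions of a single class: each time, from left to right as drawn, a transfer of the allyl group from boron to the imine carbon within the adduct of an allylborane with an imine, over a ring of six, giving an aminoborane.

Same in both members, whatever sits on N3: the left-hand side is one molecule, overall neutral, with N3 bound to B8 and double-bonded to the methylene carbon C2. B8 carries two chlorines and an allyl chain, attached through C9, with its double bond between C5 and C7. As drawn, N3 has a formal plus charge and B8 a formal minus charge. The right-hand side is again one molecule, the aminoborane, and those two formal charges are gone. The C7-C2 bond is new there, giving N3 a four-carbon chain, C2, C7, C5, C9, that ends in a terminal alkene. The C9-B8 bond is gone. N3-C2 drops to a single bond, C7-C5 drops to a single bond, and C5-C9 rises to a double bond. Note for later: the one group changed is the substituent on N3, and on both sides it sits directly on that atom, next to C2 and B8. In the isobutyl member N3 carries a methylene carbon, and that carbon a branching carbon with two methyl groups. In the tert-butyl member N3 carries a carbon with three methyl groups.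

Only the medium changes; the reaction energies stay electronic and at B3LYP-D3(BJ)/def2-SVP; structures are not part of the comparison: reactants and products are the gas-phase ones in both media; right-hand side less left-hand side, taken between the reactant and the product, each at its lowest located minimum: that is either member's reaction energy; lower means more negative or less positive, and a lower member is named only where the two differ by more than 1.0 kcal/mol.

The isobutyl member has a reaction energy of -21.1 kcal/mol in the gas phase, the tert-butyl member one of -19.5 kcal/mol; the two differ by 1.6 kcal/mol, with the isobutyl member the lower.

In a conductor-like polarizable continuum model of acetonitrile the reaction energy of the isobutyl member is -14.9 kcal/mol and that of the tert-butyl member -13.8 kcal/mol: the isobutyl member is lower in reaction energy by 1.1 kcal/mol.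

Subtracting the isobutyl member's reaction energy from the tert-butyl member's gives the energy of a formal exchange: the tert-butyl member's reaction forwards, the isobutyl member's backwards.

On going from the gas phase to the conductor-like model of acetonitrile the reaction energy of the isobutyl member shifts by +6.2 kcal/mol, the one of the tert-butyl member by +5.7 kcal/mol; the difference was +1.6 kcal/mol and becomes +1.1 kcal/mol: a change of 0.5 kcal/mol.

The count for this class covers 182 pairs built from 134 reactions: the median sizes are 5.5 kcal/mol for the shift of a reaction energy and 0.6 kcal/mol for the change of a difference; in eight pairs out of ten the change stays at 1.2 kcal/mol or less; 102 pairs can be ranked in the gas phase, and in the conductor-like model of acetonitrile the ranking is unchanged in 86, reversed in none and lost, as too close, in 16; the pairs counted for the class include this pair.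

Looking ahead to the next pair of this class, carry the difference in the gas phase over unchanged; eight times out of ten the difference in the conductor-like model of acetonitrile lies within 1.2 kcal/mol of that; the lower member stays the lower in 86 of 102 pairs that can be ranked; for a single reaction energy the median shift is 5.5 kcal/mol: at least twice a difference's 0.6 kcal/mol; agreement between the two settings is counted; the accuracy of the continuum model is a separate matter.

Held against that rule, this pair's difference changes by 0.5 kcal/mol, within the rule's 1.2 kcal/mol; the isobutyl member stays the lower member, in the gas phase and in the conductor-like model of acetonitrile.

How often such an estimate holds was counted on some computed cases of the class; for further cases it may hold less often.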